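Which groups sit on and next to the reacting atoms of `COC[C:9]1=[CH:7][CH2:6][S:10](=O)(=O)[CH2:3][CH:4]=[CH:8]1>>COC/[C:9]([CH:7]=[CH2:6])=[CH:8]/[CH:4]=[CH2:3].O=[S:10]=O`?

The step drawn here, read from left to right, is a cheletropic loss of sulfur dioxide from a 2,7-dihydrothiepine 1,1-dioxide to a hexa-1,3,5-triene whose middle double bond is cis along the chain.

S10 bears two oxygens and is bonded to two methylene carbons, C3 and C6, which carry hydrogens beside their ring bonds. The ring has seven members, and its one substituent, a methoxymethyl group, stands on C9. C9 is two bonds from C6 by way of C7, and three bonds from C3 by way of C8 and C4.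

Which bonds change? Two bonds break, C6-S10 and C3-S10, and S10 leaves with its two oxygens as sulfur dioxide. C6-C7 rises to a double bond, C9-C8 rises to a double bond and C4-C3 rises to a double bond. C7-C9 drops to a single bond and C8-C4 drops to a single bond.

What is new in the product? The ring is gone: an open chain of six carbons runs from C6 by way of C7, C9, C8 and C4 to C3, with a methylene end at C6 and another at C3. C9, with its methoxymethyl group, is now a carbon of the middle double bond.

Both barriers are electronic energies in the gas phase, counted from the reactant at its lowest located minimum, on geometries from B3LYP-D3(BJ)/def2-SVP. From B3LYP-D3(BJ)/def2-SVP to B3LYP-D3(BJ)/def2-TZVP this step's barrier goes from 21.2 kcal/mol to 26.2 kcal/mol: by +5.0 kcal/mol. In its class 137 steps are computed alike, median move +4.9 kcal/mol; between +4.3 kcal/mol and +5.3 kcal/mol fall eight of ten moves: this step lies inside that span. Take the barrier at B3LYP-D3(BJ)/def2-SVP of a next step computed alike and add the median of its class; the barrier at B3LYP-D3(BJ)/def2-TZVP should lie within 0.6 kcal/mol of that: no fewer than eight of ten counted steps lay within the allowance. With no median added, this step's two barriers, 21.2 kcal/mol and 26.2 kcal/mol, are 5.0 kcal/mol apart; the median puts the sum at 26.1 kcal/mol, a distance of 0.1 kcal/mol: within the allowance. This step is itself among the 137 steps counted. With the geometries unchanged, a better level, ωB97M-V/def2-TZVP, gives this step a barrier of 38.2 kcal/mol.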